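The reactant end of this path holds two molecules, and the step as drawn reads `C[N:9]=[C:8]=Nc1c(F)c(F)c(F)c(F)c1F.[O:5]=[CH:1][OH:7]>>C[NH:9]/[C:8](=N/c1c(F)c(F)c(F)c(F)c1F)[O:5][CH:1]=[O:7]`. As drawn, from left to right, this step is an addition of a carboxylic acid to a carbodiimide over a ring of six, giving the O-acylisourea. In the carbodiimide, C8 stands between N9, which carries a methyl group, and a second nitrogen, which carries a benzene ring with five fluorine atoms. In the acid, C1 is bonded to O5 by a double bond and to O7 by a single bond, and O7 carries H7. Comparing the two sides of the drawing, two bonds form, N9-H7 and C8-O5, and one breaks, O7-H7. H7 passes from O7 to N9, and O5 becomes joined to C8. The drawing also shifts double bonds: C1-O7 rises to a double bond, O5-C1 drops to a single bond, and N9-C8 drops to a single bond. The drawing names the atoms that change partners; the energies and the order of events are open.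

Unless the sentence names something else, read every energy as electronic energy at B3LYP-D3(BJ)/def2-SVP in the gas phase and every barrier as measured from the complex of the two partners. Charges are IAO charges and bond orders are Wiberg bond orders in the IAO basis. The atoms to look at along the path are H7, N9, C8 and O5, in the bonds N9-H7, O7-H7 and C8-O5. Once 24% of the stretch of the path in which the bonds change lies behind, the electronic energy at B3LYP-D3(BJ)/def2-SVP in the gas phase has come to 9.3 kcal/mol above the complex of the two partners; N9-H7 measures 1.57 Å (bond order 0.20), C8-O5 measures 2.24 Å (0.10), O7-H7 measures 1.02 Å (0.65).

Where does the transition state lie? The transition state is reached at 47% of the stretch of the path in which the bonds change. How far has the bond order moved at that point? The three forming and breaking bonds have made 43% of their change in bond order at the transition state, on average: by that measure (under 40% early, over 60% late) it is central; where it lies on the way, in per cent of the stretch, is another measure. How high does that saddle point stand? The calculation finds a barrier that comes to 15.7 kcal/mol above the complex of the two partners, in electronic energy at B3LYP-D3(BJ)/def2-SVP in the gas phase. Beside it stands a barrier that comes to 18.3 kcal/mol above the complex of the two partners, in electronic energy at ωB97M-V/def2-TZVP//B3LYP-D3(BJ)/def2-SVP in the gas phase.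

Do the two bonds to H7, N9-H7 and O7-H7, change one after the other or together? Along the path O7-H7 and N9-H7 change together. Is either of the two ahead at the transition state? At the transition state, O7-H7 and N9-H7 are about equally far along. At which point of the stretch does each of the three drawn bonds reach the middle of its change? N9-H7 is half changed at 47% of the stretch of the path in which the bonds change, O7-H7 is half changed at 47% of that stretch, and C8-O5 is half changed at 61% of that stretch.

On the product side of the saddle point, the atoms to watch are again H7, N9, C8 and O5. Once 77% of the stretch of the path in which the bonds change lies behind, the electronic energy at B3LYP-D3(BJ)/def2-SVP in the gas phase has come to 4.7 kcal/mol above the complex of the two partners; N9-H7 measures 1.03 Å (bond order 0.76), C8-O5 measures 1.67 Å (0.68), O7-H7 measures 1.62 Å (0.12).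

The path goes on beyond the point at 77% of that stretch: the energy there is still 14.7 kcal/mol above the minimum at the product end of the path. For the whole path the calculation gives a reaction energy that comes to -10.0 kcal/mol between the minima at the two ends of the path, in electronic energy at B3LYP-D3(BJ)/def2-SVP in the gas phase.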